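The bonds to be made and broken can be read off `COC(=O)[C:9](C#N)=[N+:7]=[N-:3].C[Se][CH:4]=[CH2:6]>>COC(=O)[C@@:9]1(C#N)[N:7]=[N:3][CH2:6][C@H:4]1[Se]C`. C9-C4 forms, joining the diazo carbon to the alkene carbon that bears selenium. N3-C6 forms as well, joining the terminal nitrogen to the methylene end of the alkene. No bond breaks outright. C9-N7 drops to a single bond, and C4-C6 drops to a single bond.

As drawn, from left to right, this step is a 1,3-dipolar cycloaddition of a diazo compound to an alkene.

What are the two molecules? The first is the diazo compound, a chain of C9, N7 and N3. N7 bears the formal positive charge and N3 the formal negative charge. The second is the alkene, with C4 joined to C6 by the double bond.

What stands on the reacting atoms? C9 bears two groups, a methyl ester group and a cyano group, and has no hydrogen. The carbonyl carbon of the ester and the carbon of the cyano group are therefore its direct neighbours. C4 bears one hydrogen and a selenium atom, and that selenium bears a methyl group. C6 is a plain methylene end with two hydrogens. N3 and N7 bear no substituent at all.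

Which ends meet, as drawn? The carbon with the ester and cyano groups meets the carbon with selenium, and the terminal nitrogen meets the methylene end.

What does the product look like? It has a five-membered ring, and the ring runs C9, N7, N3, C6, C4 and back to C9. The formal charges are gone. N7-N3 is drawn as a double bond here, just as it is drawn double in the diazo compound. C9 now has four bonds to carbon and nitrogen: to the ester carbon, the cyano carbon, N7 and C4. The selenium group on C4 therefore stands on the ring atom right next to the one with the ester and cyano groups. Both C9 and C4 are drawn as stereocentres.

What is the shape of the transition state? The reacting atoms form a ring of five atoms there, and the ester carbonyl group is s-cis to the reacting C9-N7 double bond.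

How far have the two forming bonds come at the saddle point?

Counted from the complex of the two partners, the energies are electronic, at B3LYP-D3(BJ)/def2-SVP in the gas phase; how far a bond has come is measured by the share made of its change in Wiberg bond order from end to end of the path. 23.3 kcal/mol is the barrier, -12.9 kcal/mol the reaction energy. At the saddle point C9-C4 measures 2.35 Å (bond order 0.30) and N3-C6 measures 1.99 Å (bond order 0.47). 40%: so far, on the mean, the two forming bonds have come at the saddle point; over 657 steps of the class, computed alike, the median is 34%, and the middle eight tenths run from 27% to 39%: this step lies at the upper edge of that span, within a point of its end. Of these steps the half with a reaction energy of -23.3 kcal/mol or under has its saddle points at a median of 32%, the other half at 37%: in this class the bonds have come less far at the saddle points of the more downhill steps; this step is of the less downhill half. Its class beside two others computed alike, in the order of their median reaction energies; each gives that median and the median of how far the bonds have come at the saddle points: a 1,3-dipolar cycloaddition of a nitrile imine to an alkene, 273 steps: -56.0 kcal/mol, 23%; this step's class, 657 steps: -23.3 kcal/mol, 34%; an electrocyclic ring opening of a cyclobutene, 210 steps: -9.5 kcal/mol, 45%. Eight of ten or more of the steps of this step's class keep within 7 points of its median; allow for as much on a next step of the class; less far the more downhill that next step is. For steps of this kind the more reliable ωB97M-V/def2-TZVP puts the reaction energy about 8 kcal/mol lower than B3LYP-D3(BJ)/def2-SVP does, which would make it about -21 kcal/mol for this step. ωB97M-V/def2-TZVP also gives this step a barrier of 27.6 kcal/mol. At ωB97M-V/def2-TZVP the median reaction energy for this step's class would be about -31 kcal/mol in place of -23.3 kcal/mol.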